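`C[CH:1]=[N+:7]=[N-:2].C[C:3](C)=[CH:6]C=O`

Let us begin with the ring of atoms in which the bonds change. Trace it with your finger: C1, N7, N2, C6, C3, and back to C1. That makes five atoms, and in the transition state the aldehyde's carbonyl group is s-cis to the reacting C3-C6 double bond. Three of these atoms come from the diazo compound `C[CH:1]=[N+:7]=[N-:2]`, where C1 carries a methyl group and a hydrogen, N7 is the middle nitrogen with the formal positive charge, and N2 is the end nitrogen with the formal negative charge. The other two come from the unsaturated aldehyde `C[C:3](C)=[CH:6]C=O`, where C3 bears two methyl groups and C6 bears the aldehyde group. The product is `C[C@H:1]1[N:7]=[N:2][C@@H:6](C=O)[C:3]1(C)C`, a five-membered ring.

What has to happen? Two bonds form. C1-C3 is a new bond between carbon atoms, and N2-C6 is a new bond between nitrogen and carbon. Inside the partners, C1-N7 drops to a single bond and C3-C6 drops to a single bond. The link between the two nitrogen atoms is drawn double on both sides, and I leave it there.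

Now the open questions, which you may write down. Do the two new bonds close in one go or one after the other? Where on the path does the transition state lie? How high is the climb?

Two conventions are needed for what comes next. For the words, by bond order is meant the Wiberg bond order in the IAO basis, by charge the IAO charge. For the energies, the level is B3LYP-D3(BJ)/def2-SVP in the gas phase and the energies are given in electronic energy, unless something else is named; a barrier is counted from the complex of the two partners.

Start at the reactant end and look at the two gaps that are to close, from C1 to C3 and from N2 to C6. How wide are they there? In the calculation, 3% into the stretch of the path in which the bonds change, the electronic energy at B3LYP-D3(BJ)/def2-SVP in the gas phase stands at 6.9 kcal/mol above the complex of the two partners; C1-C3 is 2.64 Å long (bond order 0.08), N2-C6 is 2.73 Å long (0.04).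

Next, look for the top of the path. Where is it? The computed path says that the transition state comes at 35% of the stretch of the path in which the bonds change. And which of the two new bonds has come further there? You find that at the transition state, C1-C3 is further along than N2-C6.

How high is that top? The path's own level has a 14.1 kcal/mol barrier in electronic energy above the complex of the two partners at B3LYP-D3(BJ)/def2-SVP in the gas phase. On the same geometries, a second treatment of the energy returns a 16.1 kcal/mol barrier in electronic energy above the complex of the two partners at ωB97M-V/def2-TZVP//B3LYP-D3(BJ)/def2-SVP in the gas phase.

Beyond the top, keep your eye on the same two distances and go right to the product end of the stretch. What do the two bonds look like when the ring is closed? There, 100% into the stretch of the path in which the bonds change, the electronic energy at B3LYP-D3(BJ)/def2-SVP in the gas phase stands at 16.0 kcal/mol below the complex of the two partners; C1-C3 is 1.57 Å long (bond order 0.94), N2-C6 is 1.65 Å long (0.86).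

One question is still open, the one on the sequence of the two closures. Is there any pause on the way? For the shape of the profile, the path has a single stage. As for the sequence itself, along the path N2-C6 lags behind C1-C3.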